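The forecaster could see the drawn structures, the bonds that change, the level and the medium, and it could see no computed energy, length or bond order. The step as drawn is `COC[C:1](=[N:6]\C)/[CH:4]=[C:2](/C)[CH3:9]>>COC/[C:1]([NH:6]C)=[CH:4]/[C:2](C)=[CH2:9]`.

Reading the reactant along its chain, H9 sits on the methyl carbon C9, which is attached to C2. C2 is double-bonded to C4, C4 is joined to C1, and C1 is double-bonded to N6, which carries a methyl group. C1 also carries the methoxymethyl group. In the drawing, H9-N6 forms and H9-C9 breaks. C1-N6 and C2-C4 each drop to a single bond, and C4-C1 and C9-C2 each rise to a double bond.

As drawn, from left to right, this step is a [1,5] sigmatropic shift of hydrogen from a methyl group, cis to the imine carbon and facing the lone pair of nitrogen, to the nitrogen of a 1-azadiene, giving a dienamine.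

The forecaster mistook the carbon-hydrogen bond on the C9 methyl group, which is in fact allylic, for a strong, unactivated one, and reasoned that such a bond would make the shift costly. It reasoned that the imine nitrogen should bring the barrier down somewhat as the receiving atom. The forecaster judged the side groups to be spectators. The forecaster inferred a single barrier figure from these points. The forecaster argued that nitrogen lone pair conjugation with the new diene would offset the loss of the imine bond. It expected the two ends of the step to be roughly equal in energy. The forecaster concluded that the transition state should be central and that the hydrogen should stand about midway between C9 and N6. It guessed a length for each of the two bonds to H9, and it expected H9-C9 to be the longer.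

Now to the calculation, starting on the carbon side. The path opens with H9-C9 at 1.10 Å at the reactant end of the path and reaches H9-C9 at 1.38 Å at the transition state. The forecast of 1.40 Å for H9-C9 turned out 0.02 Å too long, which counts as a hit.

On the nitrogen side, the optimised structure has H9-N6 at 1.33 Å. The forecast of 1.35 Å for H9-N6 turned out 0.02 Å too long, which counts as a hit. The path then ends with H9-N6 at 1.02 Å at the product end of the path.

The bond orders are of Wiberg's kind, in the IAO basis and the charges are IAO charges, at B3LYP-D3(BJ)/def2-SVP. The saddle point carries an H9-C9 bond order of 0.46 at the transition state and an H9-N6 bond order of 0.44. Put as progress along the path, H9-C9 has made 52% of its change in bond order, and H9-N6 has made 49% of its change in bond order. On average the two forming and breaking bonds stand at 50% of their change in bond order. The blind forecast that the transition state would be central holds: this is a central transition state.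

At the transition state, H9-C9 and H9-N6 are about equally far along, with a synchronicity of 0.97 at the transition state. Along the chain, the saddle point has a C9-C2 bond order of 1.31 at the transition state and a C4-C1 bond order of 1.31. Beside these stand a C2-C4 bond order of 1.46 and a C1-N6 bond order of 1.52. The path runs in one stage.

That leaves the energy of the step. Unless something else is named, an energy here is an electronic energy at ωB97M-V/def2-TZVP on geometries from B3LYP-D3(BJ)/def2-SVP in the gas phase and a barrier is counted from the reactant at its lowest located minimum. Across the whole step, the calculation has a 0.5 kcal/mol reaction energy at ωB97M-V/def2-TZVP//B3LYP-D3(BJ)/def2-SVP in the gas phase, in electronic energy, between the reactant and the product, each at its lowest located minimum.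

Level after level on the same structures (the saddle point and the minima on both sides, from B3LYP-D3(BJ)/def2-SVP), the barrier in electronic energy above the reactant at its lowest located minimum in the gas phase reads 22.7 kcal/mol at B3LYP-D3(BJ)/def2-SVP, 26.2 kcal/mol at M06-2X/6-311+G(d,p), 28.4 kcal/mol at M06-2X/6-31G(d), 21.0 kcal/mol at PBE0-D3(BJ)/def2-SVP and 27.1 kcal/mol at ωB97M-V/def2-TZVP. The blind forecast of 32.0 kcal/mol for the barrier in electronic energy above the reactant at its lowest located minimum at ωB97M-V/def2-TZVP//B3LYP-D3(BJ)/def2-SVP in the gas phase turned out 4.9 kcal/mol too high.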